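The bonds at stake in `CC(C)[C:5]1=[CH:3][C@H:8]([SiH3:2])[CH:6]=[CH:7]1>>CC(C)[C:5]1=[CH:7][C@@H:6]([SiH3:2])[CH:8]=[CH:3]1` are Si2-C6, which has to be made, and Si2-C8, which has to be broken. Both belong to the same silyl group, which stands on C8 on the left and on C6 on the right. The ring holds five carbons, C3, C5, C6, C7 and C8, and C5 bears the isopropyl group on both sides. C6 and C8 are direct neighbours in that ring. The drawn double bonds must shift with the silyl group: C8-C3 rises to a double bond and C7-C5 rises to a double bond, while C6-C7 drops to a single bond and C5-C3 drops to a single bond. Read as plain structures, the two sides differ in the sense of the stereocentre alone, with the silyl group two ring bonds from C5 in each.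

The step drawn here, read from left to right, is a [1,5]-sigmatropic shift of a silyl group around a cyclopentadiene ring.

The saddle point and the minima on both sides were optimised at B3LYP-D3(BJ)/def2-SVP, and the other levels taken up below are single points on those structures. Three questions stand open. How high is the barrier at the level of the optimisation? What reaction energy belongs to the two sides? And how far do these numbers differ from one level to another?

For the energies from here on, the level is B3LYP-D3(BJ)/def2-SVP in the gas phase and the energies are given in electronic energy, unless something else is named; a barrier is counted from the reactant at its lowest located minimum. The calculation finds a barrier in electronic energy above the reactant at its lowest located minimum at B3LYP-D3(BJ)/def2-SVP in the gas phase that comes to 14.9 kcal/mol. For the two sides of the step, it arrives at a reaction energy of 0.0 kcal/mol in electronic energy between the separate, relaxed molecules of the two sides at B3LYP-D3(BJ)/def2-SVP in the gas phase.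

The first set of single points comes next. It yields a barrier in electronic energy above the reactant at its lowest located minimum at M06-2X/6-31G(d)//B3LYP-D3(BJ)/def2-SVP in the gas phase that comes to 12.8 kcal/mol. For the two sides it yields a reaction energy of 0.0 kcal/mol in electronic energy between the separate, relaxed molecules of the two sides at M06-2X/6-31G(d)//B3LYP-D3(BJ)/def2-SVP in the gas phase. What is the shift against the level of the optimisation? In electronic energy in the gas phase, the change from B3LYP-D3(BJ)/def2-SVP to M06-2X/6-31G(d)//B3LYP-D3(BJ)/def2-SVP lowers the barrier, counted from the reactant at its lowest located minimum, by 2.0 kcal/mol.

One set of single points remains. It gives a barrier in electronic energy above the reactant at its lowest located minimum at PBE0-D3(BJ)/def2-TZVP//B3LYP-D3(BJ)/def2-SVP in the gas phase that comes to 12.0 kcal/mol. Between the two sides it gives a reaction energy of 0.0 kcal/mol in electronic energy between the separate, relaxed molecules of the two sides at PBE0-D3(BJ)/def2-TZVP//B3LYP-D3(BJ)/def2-SVP in the gas phase. The same question applies here, and for this barrier, in electronic energy in the gas phase, the change from B3LYP-D3(BJ)/def2-SVP to PBE0-D3(BJ)/def2-TZVP//B3LYP-D3(BJ)/def2-SVP lowers the barrier, counted from the reactant at its lowest located minimum, by 2.9 kcal/mol.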